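`C/[N:2]=[C:5](\C)[C:9](C)=[C:1]=O`

Student: If I swap the methyl group on C9 for an amino group, what happens to the barrier of this ring closure?

Tutor: Let us begin with what the drawings tell us. The methyl member starts from `C/[N:2]=[C:5](\C)[C:9](C)=[C:1]=O` and the amino member from `C/[N:2]=[C:5](\C)[C:9](N)=[C:1]=O`. In both, an imine nitrogen, N2, is joined to C5, then comes C9, and then the ketene carbon C1 with its oxygen. N2-C1 forms, and a ring of four atoms closes, as in `C/[N:2]=[C:5](\C)[C:9](C)=[C:1]=O>>C[N:2]1[C:1](=O)[C:9](C)=[C:5]1C`. In the drawn structures C9-C1 drops to a single bond, C5-C9 rises to a double bond, and C5-N2 drops to a single bond. The group that varies sits on C9. C9 takes no part in the new bond itself, but it stands directly next to C1, which does, and it belongs to the ring of reacting atoms. N2 carries a methyl group in both members, and so does C5.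

A forecaster who saw only the structures asked how readily C1 would accept the nitrogen lone pair. The forecaster reasoned that an amino group on C9 would push electron density toward C1. It reasoned that this should leave C1 a poorer target for N2, and, mistakenly, that it should also stabilise the open ketene (an amino substituent is in fact known to destabilise a ketene). The forecaster thought that a methyl group would do much less of either. It therefore expected the closure to be easier with methyl, and it expected the difference to be electronic.

Now we need energies, and a convention comes with them: unless something else is named, an energy here is an electronic energy at ωB97M-V/def2-TZVP on geometries from B3LYP-D3(BJ)/def2-SVP in the gas phase, and a barrier is counted from the minimum at the reactant end of the path. On the order of the two barriers, the blind forecast that the methyl member would have the lower barrier does not hold: the barrier in electronic energy above the minimum at the reactant end of the path at ωB97M-V/def2-TZVP//B3LYP-D3(BJ)/def2-SVP in the gas phase for the amino member, 10.8 kcal/mol, is lower than that for the methyl member, 13.2 kcal/mol. Going from one member to the other, the calculation gives that the barrier in electronic energy above the minimum at the reactant end of the path at ωB97M-V/def2-TZVP//B3LYP-D3(BJ)/def2-SVP in the gas phase of the amino member lies 2.4 kcal/mol below that of the methyl member. As for the size of the difference, the blind forecast of 3.0 kcal/mol for the gap by which the methyl member would lie below the other, both barriers taken in electronic energy above the minimum at the reactant end of the path at ωB97M-V/def2-TZVP//B3LYP-D3(BJ)/def2-SVP in the gas phase, came out 5.4 kcal/mol too large.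

Next we look at each transition state. According to the calculation, the transition state is central in both members. The charges on the two atoms that become bonded come next, and a word on terms goes with them: by bond order is meant the Wiberg bond order in the IAO basis, by charge the IAO charge, at B3LYP-D3(BJ)/def2-SVP. At the carbon under attack, the calculation finds that the charge on C1 at the transition state of the amino member, 0.41 e, is more negative than that at the transition state of the methyl member, 0.44 e. At the attacking nitrogen, the charge on N2 at the transition state of the methyl member, -0.29 e, and that at the transition state of the amino member, -0.29 e, are about the same.

Where does the step end? The calculation gives that the reaction energy in electronic energy between the minima at the two ends of the path at ωB97M-V/def2-TZVP//B3LYP-D3(BJ)/def2-SVP in the gas phase for the amino member, -2.7 kcal/mol, is lower than that for the methyl member, -1.1 kcal/mol.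

Finally, the geometries' own method yields a barrier of 11.4 kcal/mol in electronic energy above the minimum at the reactant end of the path at B3LYP-D3(BJ)/def2-SVP in the gas phase for the methyl member. It yields a barrier of 9.1 kcal/mol in electronic energy above the minimum at the reactant end of the path at B3LYP-D3(BJ)/def2-SVP in the gas phase for the amino member.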